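Let us start with what the drawing gives us, before any number. On the board we write the reaction `C/[CH:3]=[CH:8]/[CH:7]=[CH:4]/C.FC(F)[CH:1]=[O:2]>>C[C@@H:3]1[CH:8]=[CH:7][C@H:4](C)[O:2][C@H:1]1C(F)F`. The diene `C/[CH:3]=[CH:8]/[CH:7]=[CH:4]/C` carries a methyl group on each of its two end carbons, C3 and C4. The aldehyde `[O:2]=[CH:1]C(F)F` carries a difluoromethyl group on its carbonyl carbon, C1, and the second aldehyde `[O:2]=[CH:1]C1CCC1` carries a cyclobutyl group on that same carbon. C3-C1 and C4-O2 are the two new bonds. C8-C7 rises to a double bond, while C3-C8, C7-C4 and C1-O2 each drop to a single bond. In the product we count a ring of six atoms. The group we vary sits directly on C1, an end of a new bond. We follow the exo path for both members.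

The forecaster reasoned that a carbonyl reacting with this diene should go faster the more electron-poor it is. Two fluorines one atom from C1 should withdraw electron density and lower the carbonyl's empty orbital. A cyclobutyl group should push density toward C1 and leave a sluggish partner. The forecaster expected the difluoromethyl member to have the clearly lower barrier and guessed a size for the gap.

The setting, unless another is named: electronic energy, ωB97M-V/def2-TZVP//B3LYP-D3(BJ)/def2-SVP, the gas phase, with a barrier measured from the separated molecules. The blind forecast that the difluoromethyl member would have the lower barrier holds: the barrier in electronic energy above the separated molecules at ωB97M-V/def2-TZVP//B3LYP-D3(BJ)/def2-SVP in the gas phase for the cyclobutyl member, 24.5 kcal/mol, is higher than that for the difluoromethyl member, 18.8 kcal/mol. On the size of the difference, the blind forecast of 4.0 kcal/mol for the gap by which the difluoromethyl member would lie below the other, both barriers taken in electronic energy above the separated molecules at ωB97M-V/def2-TZVP//B3LYP-D3(BJ)/def2-SVP in the gas phase, came out 1.7 kcal/mol too small, which counts as a hit. Written as one line on the board, the barrier in electronic energy above the separated molecules at ωB97M-V/def2-TZVP//B3LYP-D3(BJ)/def2-SVP in the gas phase of the cyclobutyl member lies 5.7 kcal/mol above that of the difluoromethyl member.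

Now we walk over to the transition states and read the two new bonds. The difluoromethyl member shows C3-C1 at 2.09 Å and C4-O2 at 2.06 Å at the transition state of the difluoromethyl member, and the cyclobutyl member shows C3-C1 at 2.08 Å and C4-O2 at 2.00 Å at the transition state of the cyclobutyl member. Before we speak of progress along a bond, we fix the convention: the bond orders are of Wiberg's kind, in the IAO basis, at B3LYP-D3(BJ)/def2-SVP. Putting the members side by side, the two members are about the same in the C3-C1 distance, the share of its change in bond order that C3-C1 has made and the share of its change in bond order that C4-O2 has made, all at the transition state. Now C4-O2, the new bond at the oxygen: C4-O2 at the transition state of the difluoromethyl member, 2.06 Å, is longer than that bond at the transition state of the cyclobutyl member, 2.00 Å.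

Then we go to the end of the step, the closed ring: the reaction energy in electronic energy between the separate, relaxed molecules of the two sides at ωB97M-V/def2-TZVP//B3LYP-D3(BJ)/def2-SVP in the gas phase for the difluoromethyl member, -32.5 kcal/mol, is lower than that for the cyclobutyl member, -26.5 kcal/mol. One more line goes on the board for the two barriers: the barrier in electronic energy above the separated molecules at B3LYP-D3(BJ)/def2-SVP in the gas phase for the cyclobutyl member, 19.5 kcal/mol, is higher than that for the difluoromethyl member, 11.2 kcal/mol.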